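How far along its path does the saddle point of the step `C/[N:8]=[N+:5](\C)[N-:1]C(=O)C(F)(F)F.C[C:3]#[C:4]c1ncco1>>C[N:8]1[N:5](C)[N:1](C(=O)C(F)(F)F)[C:3](C)=[C:4]1c1ncco1` lie, how does that position go with the reaction energy, inside the class of the step and from class to class, and does this step go with its class?

Two bonds have to be made, N8-C4 and N1-C3, and none of the drawn bonds has to be broken outright. As drawn, from left to right, this step is a 1,3-dipolar cycloaddition of an azimine to an alkyne. The three-nitrogen chain of the azimine `C/[N:8]=[N+:5](\C)[N-:1]C(=O)C(F)(F)F` runs N8, N5, N1. N8 carries a methyl group and is joined by a double bond to N5. N5, the middle atom of the chain, carries a second methyl group and the formal positive charge. N1 carries the formal negative charge and is bonded to the carbonyl carbon of a trifluoroacetyl group, and that carbonyl carbon bears the trifluoromethyl group. The two ends of the chain therefore differ as drawn: N8 has a methyl group on it, N1 an acyl group.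

The alkyne `C[C:3]#[C:4]c1ncco1` has its triple bond between C3 and C4. C3 carries a methyl group. C4 carries an oxazole ring, attached through the ring carbon that stands between the ring oxygen and the ring nitrogen. Neither alkyne carbon carries a hydrogen atom.

In the step, the methyl-bearing end of the chain meets the carbon with the oxazole ring, and the acylated end meets the carbon with the methyl group. N8-C4 forms and N1-C3 forms. N8-N5 drops to a single bond, and C4-C3 drops to a double bond. N5 and N1 are joined by a single bond as drawn, in the azimine and in the product alike. At the saddle point the reacting atoms N8, N5, N1, C3 and C4 form a ring of five atoms.

The product `C[N:8]1[N:5](C)[N:1](C(=O)C(F)(F)F)[C:3](C)=[C:4]1c1ncco1` holds N8, N5, N1, C3 and C4 in a ring. Its three nitrogen atoms carry no formal charge as drawn, and each bears its group: methyl on N8, methyl on N5, trifluoroacetyl on N1. C3 still bears its methyl group and C4 its oxazole ring, and these two carbon atoms are joined by a double bond.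

Counted from the complex of the two partners, the energies are electronic, at B3LYP-D3(BJ)/def2-SVP in the gas phase; how far a bond has come is measured by the share made of its change in Wiberg bond order from end to end of the path. 19.4 kcal/mol up to the saddle point, -44.8 kcal/mol from end to end of the path. The saddle point in numbers: N8-C4 2.20 Å (bond order 0.31) and N1-C3 2.09 Å (bond order 0.34). There the two forming bonds have come 31% of their way on the mean; in its class, 158 steps computed alike, the median is 30% and eight of ten lie between 28% and 32%: this step lies at the upper edge of that span. Up to a reaction energy of -51.5 kcal/mol, their median, these steps make up the more downhill half, with saddle points at a median of 29%; the other half at 30%: in this class the two halves do not part clearly; this step is of the less downhill half. The 87 classes computed alike, cut in three by their median reaction energies: in the most downhill third (-107.9 kcal/mol to -31.5 kcal/mol) the classes' saddle points lie at a median of 27%, in the middle third at 39%, in the third at the uphill end (-9.5 kcal/mol to +39.7 kcal/mol) at 51%; this step's class, at -51.5 kcal/mol, is of the first third; for related steps textbooks know this direction, the more downhill the earlier the saddle point, as the Hammond postulate.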